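Study notes, starting from the drawing, `N#C[CH2:5][CH:7](O)[C-:3]=[NH2+:6]>>N#C[CH2:5]/[C:3]([NH2:6])=[CH:7]/O`: the cyano group sits on the methylene carbon C5, and C5 is bonded to C7, which carries a hydroxyl group and one hydrogen and has C3 as its other neighbour. A carbon-carbon bond forms, a carbon-carbon bond breaks, a carbon-carbon single bond becomes a double bond and a carbon-nitrogen double bond becomes a single bond: this pattern the step shares with the other members of its class, steps that start from one molecule, all from a public data set, all recomputed at one level. For the class it counts which bonds change and which of them share an atom, nothing else in the molecule; no member has more than 9 non-hydrogen atoms. The reactant is a single open chain running from the cyano nitrogen through C5 and C7 to C3 and on to N6. C3 has no hydrogen on it and bears the formal negative charge; N6, double-bonded to C3, has two hydrogens and bears the formal positive charge, so the molecule is neutral overall with the two charges on adjacent atoms. C5-C3 forms, and in the same step C5-C7 breaks. At the saddle point three of the four labelled atoms, C3, C5 and C7, form a ring, with N6 outside it. C3-N6 drops to a single bond and C3-C7 rises to a double bond. The product is drawn with no formal charges: C3 now bears the cyanomethyl carbon C5 and an amino group at N6, and C7 bears the hydroxyl group and one hydrogen across the new double bond. The two barriers are taken from the minimum at the reactant end of the path; one level serves throughout, B3LYP-D3(BJ)/def2-SVP in the gas phase, for geometries and harmonic frequencies too; in this class one molecule passes through the saddle point. The energy that vibrations keep at absolute zero, the zero-point energy, differs between starting point and saddle point: that difference is added to the electronic barrier. A correction of -1.6 kcal/mol leads from this step's barrier of 36.0 kcal/mol in electronic energy to 34.4 kcal/mol with zero-point energy. Among 114 steps of this class the correction runs from -2.2 kcal/mol to -1.3 kcal/mol in four cases of five, with -1.7 kcal/mol as its median; the step told here lies inside that range. The rule to carry over: electronic barrier less 1.7 kcal/mol gives the barrier with zero-point energy, within 0.5 kcal/mol for at least four in five counted steps. The rule's answer for this step is 34.3 kcal/mol, the calculated barrier 34.4 kcal/mol; they part by 0.1 kcal/mol: inside the margin.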